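How far off was a forecast made from the structures alone for this step, and how high is its barrier?

Start with what the forecaster had in front of it. It saw the structures, the bonds that change, the level, the medium and what was asked, and it saw no number of the calculation. This is the reaction it saw: `c1ccc(/[N:1]=[CH:8]/[O:2][c:9]2ccccc2)cc1>>c1ccc([N:1]([CH:8]=[O:2])[c:9]2ccccc2)cc1`. The step drawn here, read from left to right, is a Chapman rearrangement.

Take the drawing slowly. On the left, C8 carries one hydrogen, a double bond to N1 and a single bond to O2. O2 bears a phenyl ring through C9, and N1 bears the second phenyl ring. On the right, C8 has a double bond to O2 and a single bond to N1, and N1 bears both phenyl rings. The drawing therefore asks for these changes: C9-N1 forms, C9-O2 breaks, C8-N1 drops to a single bond and O2-C8 rises to a double bond.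

Now the reasoning from those structures. The forecaster reasoned that the nitrogen lone pair would attack C9. It expected an unactivated ring to be a poor target, because no electron-withdrawing group would be there to take up the negative charge. It also reasoned that the phenyl ring on N1 would lower the nucleophilicity of the nitrogen. The forecaster judged the barrier from these points. Both partial bonds to C9 were expected to be of comparable length, with C9-O2 somewhat the shorter because the oxygen would still keep its grip on the ring. The forecaster reasoned that bond making and bond breaking would be synchronous, and it concluded that the transition state would be central.

Let us go through the calculation one question at a time, beginning with the lengths. The bond that must break begins with C9-O2 at 1.39 Å at the reactant end of the path, and next comes C9-O2 at 1.81 Å at the transition state. The forecast of 1.92 Å for C9-O2 was 0.11 Å too long, which counts as a hit.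

In the optimised structures, the new bond on nitrogen appears as C9-N1 at 1.43 Å at the product end of the path and as C9-N1 at 1.92 Å at the transition state. The forecast of 2.05 Å for C9-N1 was 0.13 Å too long, which counts as a hit.

Lengths are one measure, and bond orders are another. The bond orders are of Wiberg's kind, in the IAO basis and the charges are IAO charges, at B3LYP-D3(BJ)/def2-SVP. The two bonds at C9 carry a bond order of 0.46 for C9-N1 at the transition state and a bond order of 0.50 for C9-O2. Around C8, the computed structure has a bond order of 1.36 for O2-C8 and a bond order of 1.53 for C8-N1. Expressed as progress, C9-N1 has made 45% of its change in bond order, and C9-O2 has made 49% of its change in bond order. The step has a synchronicity of 0.96 at the transition state. As for the position of the saddle point on the path, the blind forecast that the transition state would be central holds: the saddle point is central. The path runs in one stage.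

That leaves the energies, so we need a convention for them. Energies are given in electronic energy at B3LYP-D3(BJ)/def2-TZVP//B3LYP-D3(BJ)/def2-SVP in the gas phase, unless something else is named, and a barrier is counted from the minimum at the reactant end of the path. The overall step comes to a -17.1 kcal/mol reaction energy in electronic energy between the minima at the two ends of the path at B3LYP-D3(BJ)/def2-TZVP//B3LYP-D3(BJ)/def2-SVP in the gas phase.

Next, the barrier, and a word on the medium comes before the main figure. Going from the gas phase to the SMD (solvation model based on density) continuum model of toluene at B3LYP-D3(BJ)/def2-SVP, in electronic energy, lowers the barrier, counted from the reactant at its lowest located minimum, by 1.3 kcal/mol. Going from the gas phase to the SMD (solvation model based on density) continuum model of acetonitrile at B3LYP-D3(BJ)/def2-SVP, in electronic energy, lowers the barrier, counted from the reactant at its lowest located minimum, by 2.5 kcal/mol.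

Finally, the comparison of methods brings us to the figure you asked about. The barrier in electronic energy above the minimum at the reactant end of the path in the gas phase, always with the saddle point and the minima on both sides as optimised at B3LYP-D3(BJ)/def2-SVP, comes to 44.4 kcal/mol at B3LYP-D3(BJ)/def2-SVP, 43.7 kcal/mol at PBE0-D3(BJ)/def2-TZVP, 47.1 kcal/mol at ωB97X-D/def2-SVP, 46.4 kcal/mol at ωB97X-D/def2-TZVP and 43.3 kcal/mol at B3LYP-D3(BJ)/def2-TZVP. The blind forecast of 38.0 kcal/mol for the barrier in electronic energy above the minimum at the reactant end of the path at B3LYP-D3(BJ)/def2-TZVP//B3LYP-D3(BJ)/def2-SVP in the gas phase was 5.3 kcal/mol too low.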